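`O=[C:4]1[O:5][CH2:9][CH:2]=[CH:8][C@H:7]1C(F)F>>O=[C:4]=[O:5].FC(F)/[CH:7]=[CH:8]\[CH:2]=[CH2:9]`

`O=[C:4]1[O:5][CH2:9][CH:2]=[CH:8][C@H:7]1c1ccccn1>>O=[C:4]=[O:5].c1ccc(/[CH:7]=[CH:8]\[CH:2]=[CH2:9])nc1`

Read from left to right, both reactions drawn here are of one class: each is a retro-hetero-Diels-Alder loss of carbon dioxide from a 3,6-dihydro-2-pyranone to a diene.

What stays the same in both reactions is the ring and what happens to it. The reactant of the difluoromethyl member and that of the 2-pyridyl member are each a six-membered cyclic ester with one ring double bond. Round the ring, the carbonyl carbon C4 carries the ring oxygen O5, O5 is joined to the methylene carbon C9, C9 to C2, C2 is double-bonded to C8, C8 is joined to the stereocentre C7, and C7 is bonded to C4. In both members two bonds break, C7-C4 and C9-O5. O5-C4 rises to a double bond, C7-C8 rises to a double bond and C2-C9 rises to a double bond, while C8-C2 drops to a single bond. The one group that is changed sits on C7, an atom that loses a bond. In the difluoromethyl member it is a carbon bearing two fluorines and one hydrogen; in the 2-pyridyl member it is a pyridine ring attached through the carbon next to its nitrogen. The products are carbon dioxide, built from C4, O5 and the carbonyl oxygen, and a diene running C9, C2, C8, C7, with the changed group on its end carbon C7.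

A barrier means, for both members, the height above the reactant at its lowest located minimum; electronic energy and the gas phase apply to every barrier here; which barrier is the lower is said only for gaps over 1.0 kcal/mol; one set of geometries, from B3LYP-D3(BJ)/def2-SVP, serves both levels.

The difluoromethyl member comes to a barrier of 47.8 kcal/mol at B3LYP-D3(BJ)/def2-SVP, the 2-pyridyl member to one of 40.4 kcal/mol; between the two lies a gap of 7.4 kcal/mol, the 2-pyridyl member being the lower.

At B3LYP-D3(BJ)/def2-TZVP the barrier is 45.1 kcal/mol for the difluoromethyl member and 38.3 kcal/mol for the 2-pyridyl member; the 2-pyridyl member's is the lower by 6.8 kcal/mol.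

The difluoromethyl member's barrier moves by -2.7 kcal/mol from B3LYP-D3(BJ)/def2-SVP to B3LYP-D3(BJ)/def2-TZVP, the 2-pyridyl member's by -2.1 kcal/mol; with its sign, as the 2-pyridyl member's barrier less the difluoromethyl member's, the gap reads -7.4 kcal/mol and then -6.8 kcal/mol: a move of 0.6 kcal/mol.

Taking the counted pairs of the class together, 387 pairs of 306 reactions, barriers move by 3.0 kcal/mol in the median, gaps by 0.4 kcal/mol, each taken without its sign; in eight of ten pairs the gap moves by 0.8 kcal/mol at most; of the 267 pairs whose gap is called at B3LYP-D3(BJ)/def2-SVP, the order at B3LYP-D3(BJ)/def2-TZVP is the same in 244, the reverse in none and too close to call in 23; this pair is among those counted.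

As for a further pair of this class, the gap at B3LYP-D3(BJ)/def2-SVP carries over to B3LYP-D3(BJ)/def2-TZVP as it is, within 0.8 kcal/mol in eight cases of ten; a barrier by itself moves by 3.0 kcal/mol in the median, at least twice as far as a gap (0.4 kcal/mol); what is counted is what the change of level does to a pair's gap, not the error of either level.

This pair's gap moves by 0.6 kcal/mol, within the allowance of 0.8 kcal/mol; the pair's order holds: the 2-pyridyl member has the lower barrier at B3LYP-D3(BJ)/def2-SVP and at B3LYP-D3(BJ)/def2-TZVP.

How often such an estimate holds was counted on some computed cases of the class; for further cases it may hold less often.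

The barriers are better taken from ωB97M-V/def2-TZVP, which on the same geometries gives 53.3 kcal/mol for the difluoromethyl member and 47.7 kcal/mol for the 2-pyridyl member.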